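`C[N:1]=[N+:4]=[N-:2].C[C:6]([N+](=O)[O-])=[CH2:3]>>C[N:1]1[N:4]=[N:2][C@:6](C)([N+](=O)[O-])[CH2:3]1`

`Fc1ccc([N:1]=[N+:4]=[N-:2])cc1.C[C:6]([N+](=O)[O-])=[CH2:3]>>C[C@@:6]1([N+](=O)[O-])[N:2]=[N:4][N:1](c2ccc(F)cc2)[CH2:3]1`

One class holds both reactions shown: taken from left to right as drawn, either one is a 1,3-dipolar cycloaddition of an azide to an alkene.

One group separates the two reactions: the group on N1, a methyl group in the methyl member and a 4-fluorophenyl group in the 4-fluorophenyl member. Left-hand side of each reaction: two molecules. One is the azide, a chain of three nitrogens with N1 double-bonded to N4 and N4 double-bonded to N2, carrying a positive formal charge on N4 and a negative one on N2. The other is the alkene, the same in both members: C3 is a methylene end, double-bonded to C6, and C6 carries a nitro group and a methyl group. Right-hand side: one molecule, a five-membered ring made of N1, N4, N2, C6 and C3, with the formal charges on N4 and N2 gone. Two new bonds to note, for both members: N1-C3 forms and N2-C6 forms. N1-N4 drops to a single bond, and so does C3-C6. Where the changed group sits: directly on N1, on both sides, so on an atom whose bonds change. On the left, N1 is the end of the azide chain; on the right, it is a ring atom. In the 4-fluorophenyl member, the fluorine stands further off, on the para carbon of the aryl ring.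

Reactants and products keep the structures optimised at B3LYP-D3(BJ)/def2-SVP, at whichever level their energy is computed; one definition serves both members: right-hand side less left-hand side, taken between the separate, relaxed molecules of the two sides; the reaction energies compared are electronic ones, for the gas phase; which member has the lower, that is the more negative, reaction energy is said only for differences above 1.0 kcal/mol.

At B3LYP-D3(BJ)/def2-SVP the reaction energy of the methyl member is -28.2 kcal/mol and that of the 4-fluorophenyl member -26.8 kcal/mol: the methyl member is lower in reaction energy by 1.4 kcal/mol.

The methyl member's reaction energy at ωB97M-V/def2-TZVP amounts to -30.8 kcal/mol, the 4-fluorophenyl member's to -29.5 kcal/mol: a difference of 1.3 kcal/mol, and the methyl member lies lower.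

The difference, the 4-fluorophenyl member's reaction energy less the methyl member's, is itself a reaction energy: that of a formal exchange, the 4-fluorophenyl member's reaction run forwards and the methyl member's run backwards.

The step from B3LYP-D3(BJ)/def2-SVP to ωB97M-V/def2-TZVP changes the reaction energy of the methyl member by -2.6 kcal/mol and that of the 4-fluorophenyl member by -2.7 kcal/mol: the difference goes from +1.4 kcal/mol to +1.3 kcal/mol, a change of 0.1 kcal/mol.

In this class, where 490 pairs of 505 reactions are counted, 0.4 kcal/mol is the median size of a difference's change, 2.9 kcal/mol that of a reaction energy's shift; in eight pairs out of ten the change is 0.9 kcal/mol or less; of 350 pairs with a lower member at B3LYP-D3(BJ)/def2-SVP, that member is still the lower at ωB97M-V/def2-TZVP in 297, the other one in 3, and the call is too close in 50; that count includes this pair.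

If the pair is a new one of this class, take the difference at ωB97M-V/def2-TZVP to be its value at B3LYP-D3(BJ)/def2-SVP: within 0.9 kcal/mol of that value eight times out of ten; the ranking is kept in 297 of 350 ranked pairs; for a single reaction energy the median shift is 2.9 kcal/mol, two times the difference's 0.4 kcal/mol or more; what is measured is the change of level, not the error of either level.

In this pair the difference changes by 0.1 kcal/mol, within the rule's 0.9 kcal/mol; the ranking is the same both times: the methyl member lies lower at B3LYP-D3(BJ)/def2-SVP and at ωB97M-V/def2-TZVP.

How often such an estimate holds was counted on some computed cases of the class; for further cases it may hold less often.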